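Look at which groups sit on the reacting atoms in what is drawn here: `[CH2:6]=[O+:7][O-:2].CC(=O)N(C)[C:8](C)=[CH2:3]>>CC(=O)N(C)[C@@:8]1(C)[O:2][O:7][CH2:6][CH2:3]1`. The small partner is `[CH2:6]=[O+:7][O-:2]` and the alkene is `[CH2:3]=[C:8](C)N(C)C(C)=O`. What do you find? C6 is a bare methylene end bonded to O7, and O2 is the terminal oxygen on O7. On the alkene, C3 is a methylene end as well, while C8 carries a methyl group and the acetyl(methyl)amino group. You can read the changes straight off the drawing: C6-C3 forms, O2-C8 forms, C6-O7 drops to a single bond and C3-C8 drops to a single bond.

Now swap one group. Put phenyl where acetyl(methyl)amino stood and you have `[CH2:6]=[O+:7][O-:2].C[C:8](c1ccccc1)=[CH2:3]>>C[C@:8]1(c2ccccc2)[O:2][O:7][CH2:6][CH2:3]1`. The swap sits directly on C8, an atom that takes on a new bond, and C3 is its neighbour.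

What might that swap do? The forecaster reasoned that the nitrogen lone pair would push electron density onto C3. It reasoned that this density would sit on the very atom that forms the bond to C6. The forecaster expected the adjacent nitrogen to stabilise positive character developing at C8. The acetyl group was thought to siphon some of the density into the amide carbonyl. A phenyl ring was thought to donate more weakly. The phenyl member would also give up part of its conjugation at the transition state. The forecaster expected the acetyl(methyl)amino member to have the lower barrier, and it guessed that the acetyl group would keep the gap from being large.

What follows is electronic energy at ωB97M-V/def2-TZVP on geometries from B3LYP-D3(BJ)/def2-SVP in the gas phase wherever nothing else is named, with each barrier counted from the separated molecules. The blind forecast that the acetyl(methyl)amino member would have the lower barrier holds: the barrier in electronic energy above the separated molecules at ωB97M-V/def2-TZVP//B3LYP-D3(BJ)/def2-SVP in the gas phase for the phenyl member, -4.8 kcal/mol, is higher than that for the acetyl(methyl)amino member, -6.6 kcal/mol. As for the size of the gap, the blind forecast of 2.0 kcal/mol for the gap by which the acetyl(methyl)amino member would lie below the other, both barriers taken in electronic energy above the separated molecules at ωB97M-V/def2-TZVP//B3LYP-D3(BJ)/def2-SVP in the gas phase, came out 0.2 kcal/mol too large, which counts as a hit. In the calculation, the barrier in electronic energy above the separated molecules at ωB97M-V/def2-TZVP//B3LYP-D3(BJ)/def2-SVP in the gas phase of the acetyl(methyl)amino member lies 1.8 kcal/mol below that of the phenyl member.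

Both products keep the varied group on C8, now in a ring through O2, O7, C6 and C3. Where does each step end? The reaction energy in electronic energy between the separate, relaxed molecules of the two sides at ωB97M-V/def2-TZVP//B3LYP-D3(BJ)/def2-SVP in the gas phase for the phenyl member, -72.2 kcal/mol, is higher than that for the acetyl(methyl)amino member, -75.5 kcal/mol.

Now open each transition state and look at the atoms around the swap. By bond order is meant the Wiberg bond order in the IAO basis, by charge the IAO charge, at B3LYP-D3(BJ)/def2-SVP. On position along the path, the transition state is early in both members. How far have the two new bonds come, C6-C3 and O2-C8? The two members are about the same in the share of its change in bond order that C6-C3 has made, the share of its change in bond order that O2-C8 has made and the charge on C6, all at the transition state.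

Spend your attention on what differs, then. At C8, the atom that carries the swapped group, the charge on C8 at the transition state of the phenyl member, 0.08 e, is more negative than that at the transition state of the acetyl(methyl)amino member, 0.16 e. At C3, its neighbour across the alkene bond, the charge on C3 at the transition state of the acetyl(methyl)amino member, -0.36 e, is more negative than that at the transition state of the phenyl member, -0.32 e. At O2, the terminal oxygen of the small partner, the charge on O2 at the transition state of the phenyl member, -0.45 e, is more positive than that at the transition state of the acetyl(methyl)amino member, -0.49 e.

Does the barrier go along with the charge on O2?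

In this pair the lower barrier in electronic energy above the separated molecules at ωB97M-V/def2-TZVP//B3LYP-D3(BJ)/def2-SVP in the gas phase goes with the more negative charge on O2 at the transition state.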